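Take the reaction as drawn and ask what sits on each atom that changes: `O=C[C:2]([CH:4]=[CH2:9])=[CH2:7].Fc1ccc(C[CH:3]=[O:1])cc1>>O=C[C:2]1=[CH:4][CH2:9][C@H:3](Cc2ccc(F)cc2)[O:1][CH2:7]1`. In `[CH2:9]=[CH:4][C:2](=[CH2:7])C=O`, C2 carries the formyl group and is joined to both arms of the diene. C2 is double-bonded to C7, a methylene end, and single-bonded to C4, which carries one hydrogen and is double-bonded to C9, the other methylene end. In `[O:1]=[CH:3]Cc1ccc(F)cc1`, C3 is the aldehyde carbon. It holds O1, one hydrogen and a methylene group that links it to a benzene ring bearing fluorine.

The step drawn here, read from left to right, is a hetero-Diels-Alder reaction of a diene with a heterodienophile.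

What must change to reach the product? C9-C3 and C7-O1 form, closing a six-membered ring. C4-C2 rises to a double bond. C9-C4, C2-C7 and C3-O1 each drop to a single bond, and the formyl group stays on C2. At the saddle point the reacting atoms form a ring of six atoms, and its shape is endo.

A sceptic next asks where that saddle point comes from. It and the minima on both sides were optimised at B3LYP-D3(BJ)/def2-SVP, and each other level here is a single point on those geometries. What happens to the barrier of this step at those other levels, and what is its value at each? Before any energy, the convention needs stating: unless something else is named, barriers are counted from the separated molecules and given in electronic energy, in the gas phase, at B3LYP-D3(BJ)/def2-SVP.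

The shifts come before the values. In electronic energy in the gas phase, the change from B3LYP-D3(BJ)/def2-SVP to M06-2X/6-31G(d)//B3LYP-D3(BJ)/def2-SVP raises the barrier, counted from the separated molecules, by 2.4 kcal/mol. The second single-point level needs its own check: in electronic energy in the gas phase, the change from B3LYP-D3(BJ)/def2-SVP to ωB97M-V/def2-TZVP//B3LYP-D3(BJ)/def2-SVP raises the barrier, counted from the separated molecules, by 6.9 kcal/mol.

What, then, are the barriers themselves? The barrier in electronic energy above the separated molecules in the gas phase, always with the saddle point and the minima on both sides as optimised at B3LYP-D3(BJ)/def2-SVP, comes to 12.6 kcal/mol at B3LYP-D3(BJ)/def2-SVP, 15.0 kcal/mol at M06-2X/6-31G(d) and 19.5 kcal/mol at ωB97M-V/def2-TZVP.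

One question remains: what separates the two ends of the step? For the geometry's own level, the calculation has a reaction energy that comes to -31.8 kcal/mol between the separate, relaxed molecules of the two sides, in electronic energy at B3LYP-D3(BJ)/def2-SVP in the gas phase. Next comes a reaction energy that comes to -38.1 kcal/mol between the separate, relaxed molecules of the two sides, in electronic energy at M06-2X/6-31G(d)//B3LYP-D3(BJ)/def2-SVP in the gas phase. The remaining entry is a reaction energy that comes to -32.4 kcal/mol between the separate, relaxed molecules of the two sides, in electronic energy at ωB97M-V/def2-TZVP//B3LYP-D3(BJ)/def2-SVP in the gas phase.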